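`COC(=O)c1cccc([C:7]#[N+:3][S-:6])c1.Cl[C:2]#[CH:8]`

Two bonds have to be made, C7-C8 and S6-C2, and none has to be broken outright: C7-N3 and C8-C2, each drawn as a triple bond in its reactant, appear in the product as bonds of a ring. The whole change is `COC(=O)c1cccc([C:7]#[N+:3][S-:6])c1.Cl[C:2]#[CH:8]>>COC(=O)c1cccc(-[c:7]2[n:3][s:6][c:2](Cl)[cH:8]2)c1`. One reactant, `COC(=O)c1cccc([C:7]#[N+:3][S-:6])c1`, is built on a benzene ring. One ring carbon carries a methyl ester group, joined through its carbonyl carbon. The ring carbon meta to that position carries C7, and from C7 a chain of three atoms runs through N3 and ends at S6. C7 is triple-bonded to N3, N3 bears a formal positive charge and S6 a formal negative charge. The benzene ring is the one substituent on this chain; S6 has none. The other reactant, `Cl[C:2]#[CH:8]`, is chloroethyne, a molecule of two carbons, with chlorine on C2 and hydrogen on C8. The reacting ends of the two molecules are therefore C7 and S6 on one side, C8 and C2 on the other. The product, `COC(=O)c1cccc(-[c:7]2[n:3][s:6][c:2](Cl)[cH:8]2)c1`, is an isothiazole. Its ring holds five atoms: one sulfur, one nitrogen and three carbons. Read round the ring, the atoms run C7, N3, S6, C2, C8 and back to C7, and the formal charges of N3 and S6 are gone from the drawing. Each group stays on the atom that carried it. The benzene ring sits on C7, between N3 and C8 in the new ring. The chlorine sits on C2, next to S6, and the hydrogen on C8. The methyl ester group remains on the benzene ring, meta to the new ring. As drawn, this reaction is a 1,3-dipolar cycloaddition of a nitrile sulfide to an alkyne; a card of that class is counted over 41 such reactions that we have computed ourselves, each with a path that joins its two ends; all of them are computed here along the path that bonds the substituted carbon of the alkyne to the sulfur end of the dipole, and pair a nitrile sulfide with a terminal alkyne; of this reaction the same holds, and the card was counted without it. A barrier counts from the separated molecules; all energies are electronic, at ωB97M-V/def2-TZVP//B3LYP-D3(BJ)/def2-SVP in the gas phase. On the card the middle eight tenths of the barriers run from 5.6 kcal/mol to 11.5 kcal/mol, around a median of 8.4 kcal/mol: that median is the estimate for this reaction. With each member left out in turn, the median of the others misses its barrier by 1.9 kcal/mol on the mean and comes within two kcal/mol for 44% of them. For this reaction the calculation gives a barrier of 12.1 kcal/mol. This barrier lies over the upper end of the span in which eight of ten of the card's barriers lie. At 3.7 kcal/mol too low, the estimate's miss is larger than the card's mean error of 1.9 kcal/mol. At the saddle point, C7-C8 measures 2.16 Å to 2.36 Å in eight of ten of the card's reactions; the estimate, their median, is 2.24 Å, the calculated length 2.32 Å, 0.08 Å apart; S6-C2 measures 2.71 Å to 3.32 Å in eight of ten of the card's reactions; the estimate, their median, is 2.85 Å, the calculated length 2.78 Å, 0.07 Å apart. Which of the two forming bonds is the longer, the estimate has right: S6-C2. Judged by how far the bond changes have come, the transition state is early.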